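`CC1(C)OCO[C:8]1=[O:1].[H][H]`

Read from the drawing, the carbonyl carbon C8 of `CC1(C)OCO[C:8]1=[O:1]` carries the carbonyl oxygen O1, a ring oxygen and a ring carbon with two methyl groups, and dihydrogen, `[H][H]`, is the other reactant. The step as drawn is `CC1(C)OCO[C:8]1=[O:1].[H][H]>>CC1(C)OCO[CH:8]1[OH:1]`. What changes in this step is this: a carbon-hydrogen bond forms, a hydrogen-oxygen bond forms, a hydrogen-hydrogen bond breaks and a carbon-oxygen double bond becomes a single bond; the class of this step holds steps that start from two molecules, taken from a public data set and computed anew, that share one pattern of such changes with it. The sorting looks at the changing bonds and at which of them share an atom, at nothing beyond in the molecules; the members hold up to 9 non-hydrogen atoms. The organic reactant is a cyclic ester: its five-membered ring holds three carbons and two oxygens, and a methylene carbon stands between the two ring oxygens. O1 is a terminal atom, bonded to C8 alone. Ha and Hb have each other as their one neighbour. The Ha-Hb bond breaks, and its two atoms end on the two atoms of the carbonyl group: Hb on the carbon, Ha on the oxygen. C8-Hb is a new bond, O1-Ha is a new bond, and C8-O1 drops to a single bond. At the saddle point the reacting atoms form a ring of four atoms: C8, O1, Ha and Hb. The product is the ring alcohol `CC1(C)OCO[CH:8]1[OH:1]`, in which C8 now bears a hydrogen and O1 is a hydroxyl oxygen. Electronic energies in the gas phase, barriers from the separated molecules; both levels on geometries from B3LYP-D3(BJ)/def2-SVP. +1.3 kcal/mol: by so much this step's barrier moves from B3LYP-D3(BJ)/def2-SVP, 68.4 kcal/mol, to ωB97M-V/def2-TZVP, 69.7 kcal/mol. Of its class 44 steps are computed alike: for them that move has a median of +2.1 kcal/mol, and eight of ten lie between +0.9 kcal/mol and +3.1 kcal/mol: this step lies inside that span. A next step of this class computed alike: its barrier at B3LYP-D3(BJ)/def2-SVP plus the class's median, give or take 1.2 kcal/mol, is what to expect at ωB97M-V/def2-TZVP: it held in eight of ten or more of these steps. If nothing is added, this step's barrier at B3LYP-D3(BJ)/def2-SVP is 1.3 kcal/mol off the one at ωB97M-V/def2-TZVP; adding the median gives 70.5 kcal/mol and leaves 0.8 kcal/mol: within the allowance. This step is one of the 44 steps counted.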